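Start at the reactant end, with the two molecules as drawn: `C[N-:3][N+:5]#[C:8]c1ccccc1` and `CS[C:2]#[C:6]C`. In the molecule with the phenyl group, the chain runs from N3, which carries a methyl group and the formal negative charge, to N5, which carries the formal positive charge, and N5 is triple-bonded to C8, the carbon bearing the phenyl group. In the other molecule, C2 and C6 share the triple bond; C2 carries a sulfur with its own methyl group, and C6 carries a plain methyl group. The product is `CS[c:2]1[c:8](-c2ccccc2)[n:5][n:3](C)[c:6]1C`, a five-membered ring with two neighbouring nitrogens. The step drawn here, read from left to right, is a 1,3-dipolar cycloaddition of a nitrile imine to an alkyne. Reading the labels around that ring gives C2, C8, N5, N3, C6 and back to C2. Two bonds form, C8-C2 and N3-C6. C2-C6 is drawn as a triple bond on the left and as a ring bond on the right, and C8-N5 is too.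

Those are the structures; the rest of these notes walks the path. Unless something else is named, an energy here is an electronic energy at B3LYP-D3(BJ)/def2-SVP in the gas phase, and a barrier is counted from the complex of the two partners. For later reference, the bond orders are of Wiberg's kind, in the IAO basis.

Keep an eye on the pair C8 and C2 and the pair N3 and C6, the atoms that get joined. Where on the way does the transition state lie? The transition state lies at 19% of the stretch of the path in which the bonds change. Now take the two new bonds, C8-C2 and N3-C6: at 19% of the stretch of the path in which the bonds change the electronic energy at B3LYP-D3(BJ)/def2-SVP in the gas phase is 11.0 kcal/mol above the complex of the two partners, with C8-C2 at 2.41 Å (bond order 0.20), N3-C6 at 2.35 Å (0.21). The climb comes out as a barrier of 11.0 kcal/mol in electronic energy above the complex of the two partners at B3LYP-D3(BJ)/def2-SVP in the gas phase. Right beside it stands a barrier of 12.4 kcal/mol in electronic energy above the complex of the two partners at ωB97M-V/def2-TZVP//B3LYP-D3(BJ)/def2-SVP in the gas phase.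

Now the timing of the two new bonds. Do C8-C2 and N3-C6 change one after the other, or side by side? Along the path C8-C2 and N3-C6 change together. Along the path the bonds change in one stage. Which of them has come further at the transition state? At the transition state, N3-C6 and C8-C2 are about equally far along. And where does each reach the midpoint of its change? C8-C2 reaches half of its change at 43% of the stretch of the path in which the bonds change, and N3-C6 reaches half of its change at 45% of that stretch. How far have the bond changes come overall at the transition state? Judged by how far the bond changes have come at the transition state, 16% on average (under 40% early, over 60% late), the transition state is early; the per cent of the stretch says where it lies on the way, which is another measure.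

The ring atoms C2, C8, N5, N3 and C6 are the ones to watch from here. Back to C8-C2 and N3-C6 then: at 99% of the stretch of the path in which the bonds change the electronic energy at B3LYP-D3(BJ)/def2-SVP in the gas phase is 84.0 kcal/mol below the complex of the two partners, with C8-C2 at 1.47 Å (bond order 1.22), N3-C6 at 1.39 Å (1.18). The point at 99% of that stretch is not the path's end: its energy stands 20.8 kcal/mol above the minimum at the product end of the path. Over the whole path the calculation gives a reaction energy in electronic energy between the minima at the two ends of the path at B3LYP-D3(BJ)/def2-SVP in the gas phase that comes to -104.8 kcal/mol.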